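`NC(=O)[C@@H:2]1[O:8][CH2:7]1`

Let us start with the bonds. C7-H2 forms, C2-H2 breaks, and C2-C7 breaks. We write the whole change on the board as `NC(=O)[C@@H:2]1[O:8][CH2:7]1>>NC([O-])=[C:2]=[O+:8][CH3:7]`.

The reactant `NC(=O)[C@@H:2]1[O:8][CH2:7]1` is a three-membered ring of C2, O8 and C7, and C2 carries both H2 and the carboxamide group. In the product `NC([O-])=[C:2]=[O+:8][CH3:7]` that ring is gone. C7 has become a methyl group on O8, with the former H2 as one of its hydrogens. C2-O8 rises to a double bond, and C2 is also drawn with a double bond to the amide carbon, whose bond to oxygen drops to a single bond. The drawing puts a positive formal charge on O8 and a negative one on the amide oxygen. At the saddle point, three of the four named atoms form a ring, and one bond that changes lies outside it.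

Now we need an energy, so we fix our convention: the level is B3LYP-D3(BJ)/def2-SVP in the gas phase and the energies are given in electronic energy, unless something else is named; a barrier is counted from the minimum at the reactant end of the path. The saddle point and the minima on both sides are optimised there, and every other level is a single point on those structures.

What do we want to know? How high is the barrier for this hydrogen shift with ring opening? What does the dispersion term do to that number? And what happens to it when we go to the other level, which differs in basis set as well?

We take the shifts before the barriers themselves. For the dispersion term the answer is brief: at B3LYP-D3(BJ)/def2-SVP, in electronic energy, the D3(BJ) dispersion term moves the barrier, counted from the minimum at the reactant end of the path, by 0.3 kcal/mol, which counts as about the same. Then we turn to the remaining level on the board: in electronic energy in the gas phase, the change from B3LYP-D3(BJ)/def2-SVP to M06-2X/def2-TZVP//B3LYP-D3(BJ)/def2-SVP moves the barrier, counted from the minimum at the reactant end of the path, by 0.7 kcal/mol, which counts as about the same.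

With the shifts told, we write the barriers side by side in one line: with the saddle point and the minima on both sides kept as optimised at B3LYP-D3(BJ)/def2-SVP, the barrier in electronic energy above the minimum at the reactant end of the path in the gas phase comes to 81.9 kcal/mol at B3LYP-D3(BJ)/def2-SVP, 82.2 kcal/mol at B3LYP/def2-SVP and 81.2 kcal/mol at M06-2X/def2-TZVP.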